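Let us begin with the forecaster's first thought, and for that we need on the board what it looked at. The reaction as drawn is `COC(=O)C[C:2]#[N+:8][S-:5].O=C[CH:4]=[CH2:7]>>COC(=O)C[C:2]1=[N:8][S:5][CH2:7][C@@H:4]1C=O`. As drawn, from left to right, this step is a 1,3-dipolar cycloaddition of a nitrile sulfide to an alkene. To fix our names, partner A is `COC(=O)C[C:2]#[N+:8][S-:5]`, which bears C2, S5 and N8, and partner B is `[CH2:7]=[CH:4]C=O`, which bears C4 and C7.

The forecaster reasoned that this nitrile sulfide should be a reactive, soft dipole, but mistook it for one with low-lying frontier orbitals, when the HOMO of such a dipole lies high.

Now we read what is drawn. In partner A, C2 carries a methylene group with the ester group on it, N8 stands between C2 and S5, and S5 is the end atom with the formal negative charge. In partner B, C7 is the bare methylene end and C4 bears the aldehyde group. Two bonds form, C2-C4 and S5-C7. C4-C7 drops to a single bond, and C2-N8 drops from a triple to a double bond. The product as drawn holds a five-membered ring with one nitrogen and one sulfur in it.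

The forecaster judged the aldehyde group to be the main activator of partner B. It assumed that the ester group would matter little. The forecaster reasoned that the ring closure should be strongly exothermic, with weak pi bonds giving way to a new pair of sigma bonds. That should place the transition state on the early side, with both new bonds still long. The forecaster argued that S5-C7 would stay long at the saddle point, since a sulfur-carbon bond should form from a large, diffuse sulfur lobe. It expected C2-C4 to sit at a shorter distance, since a carbon-carbon bond should be shorter at equilibrium. The forecaster inferred a barrier from all this, counted from the complex of the two partners with zero-point energy included.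

Now we open the calculation, beginning with the frontier orbitals of the separate molecules. Partner A has the HOMO of partner A at -5.8 eV at B3LYP-D3(BJ)/def2-SVP and the LUMO of partner A at -0.6 eV at B3LYP-D3(BJ)/def2-SVP. Partner B has the HOMO of partner B at -7.1 eV at B3LYP-D3(BJ)/def2-SVP and the LUMO of partner B at -2.0 eV at B3LYP-D3(BJ)/def2-SVP. Pairing them across the two molecules, the gap from the HOMO of partner A to the LUMO of partner B at B3LYP-D3(BJ)/def2-SVP, 3.9 eV, is smaller than the gap from the HOMO of partner B to the LUMO of partner A at B3LYP-D3(BJ)/def2-SVP, 6.6 eV.

Next we walk along the path itself. The path has a single stage. At its saddle point the optimised structure has C2-C4 at 2.31 Å at the transition state. The forecast of 2.25 Å for C2-C4 was 0.06 Å too short, which counts as a hit. The second new contact comes out as S5-C7 at 2.53 Å. The forecast of 2.55 Å for S5-C7 was 0.02 Å too long, which counts as a hit. For scale, the closed ring has C2-C4 at 1.54 Å at the product end of the path and S5-C7 at 1.85 Å.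

We turn from distances to bonding, and the bond orders are of Wiberg's kind, in the IAO basis and the charges are IAO charges, at B3LYP-D3(BJ)/def2-SVP. On the new contacts, the bond order of C2-C4 at the transition state, 0.24, is smaller than that of S5-C7, 0.37. The old framework of the two partners carries C2-N8 with a bond order of 2.22 at the transition state and C4-C7 with a bond order of 1.52. Put on a scale from start to finish, C2-C4 stands at 25% of its change in bond order, and S5-C7 stands at 35% of its change in bond order. Over the pair, the two forming bonds have made 30% of their change in bond order on average, and the saddle point has a synchronicity of 0.82 at the transition state. The blind forecast that the transition state would be early holds: the transition state is early.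

What about the electrons at this point? Between the two molecules, partner A has given up 0.15 e of charge at the transition state, and partner B has taken up 0.15 e of charge at the transition state. At the sulfur end we start from a charge of -0.10 e on S5 at the reactant end of the path and reach a charge of 0.07 e on S5 at the transition state. At the alkene's methylene end we read a charge of -0.21 e on C7 at the reactant end of the path and then a charge of -0.26 e on C7 at the transition state.

That leaves the energy, and we fix our terms for it: barriers are counted from the complex of the two partners; unless something else is named they are given in electronic energy with zero-point energy, in the gas phase, at ωB97M-V/def2-TZVP//B3LYP-D3(BJ)/def2-SVP. Across the whole path the calculation has a -39.5 kcal/mol reaction energy in electronic energy with zero-point energy between the minima at the two ends of the path at ωB97M-V/def2-TZVP//B3LYP-D3(BJ)/def2-SVP in the gas phase. For the climb to the saddle point we write down a 9.7 kcal/mol barrier in electronic energy with zero-point energy above the complex of the two partners at ωB97M-V/def2-TZVP//B3LYP-D3(BJ)/def2-SVP in the gas phase. The blind forecast of 11.5 kcal/mol for the barrier in electronic energy with zero-point energy above the complex of the two partners at ωB97M-V/def2-TZVP//B3LYP-D3(BJ)/def2-SVP in the gas phase was 1.8 kcal/mol too high, which counts as a hit.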